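`C[C:3](C)=[O+:5][O-:1].Fc1ccc(C[NH2:9])cc1`

You have three bonds to sort out today, C3-N9, O1-H9 and N9-H9: which are made and which are broken? Read it off the reaction as drawn: `C[C:3](C)=[O+:5][O-:1].Fc1ccc(C[NH2:9])cc1>>C[C:3](C)([O:5][OH:1])[NH:9]Cc1ccc(F)cc1`. As drawn, from left to right, this step is an addition of an N-H bond across a carbonyl oxide.

What do you have on the left? One molecule is the carbonyl oxide `C[C:3](C)=[O+:5][O-:1]`: C3 carries two methyl groups and a double bond to O5, O5 bears a formal positive charge, and the terminal oxygen O1 bears a formal negative charge. And its partner? That is the amine `[NH2:9]Cc1ccc(F)cc1`, a benzene ring with fluorine on one carbon and, para to it, a methylene group that carries N9; N9 bears H9 and a second hydrogen.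

On the right stands a single molecule, `C[C:3](C)([NH:9]Cc1ccc(F)cc1)[O:5][OH:1]`. What is new in it? C3-N9 forms, and C3 ends with four single bonds. N9-H9 is lost: H9 passes from N9 to O1, where O1-H9 is the new bond and completes a hydroperoxy group on C3. And the carbon-oxygen link? C3-O5 drops to a single bond. The formal charges on O5 and O1 are gone.

Reaction energies are differences between the separate, relaxed molecules of the two sides; both levels are run on one set of geometries, from B3LYP-D3(BJ)/def2-SVP; all energies are electronic energies in the gas phase. For this step the calculation gives a reaction energy of -43.5 kcal/mol at B3LYP-D3(BJ)/def2-SVP and of -36.4 kcal/mol at B3LYP-D3(BJ)/def2-TZVP, a shift of +7.1 kcal/mol. In this class, with 41 steps counted, shifts run from +7.1 kcal/mol to +9.2 kcal/mol in eight cases of ten, with a median of +8.1 kcal/mol; not among those counted, this step lies at the lower end of that span. As to a further step of the class, the reaction energy at B3LYP-D3(BJ)/def2-TZVP is estimated as the one at B3LYP-D3(BJ)/def2-SVP plus 8.1 kcal/mol, with a margin of 1.1 kcal/mol, that span's farthest reach from its median; it is the shift's spread that the margin measures: how near either level comes to the true value is another matter. On this step: -43.5 kcal/mol plus 8.1 kcal/mol gives -35.4 kcal/mol, where B3LYP-D3(BJ)/def2-TZVP gives -36.4 kcal/mol; the difference, 1.0 kcal/mol, is inside the margin; if the 8.1 kcal/mol is left out, the gap comes to 7.1 kcal/mol. For steps of this kind the more reliable ωB97M-V/def2-TZVP puts the reaction energy about 8 kcal/mol lower than B3LYP-D3(BJ)/def2-TZVP does, which would make it about -44 kcal/mol for this step.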